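The step is drawn as `CCOC[CH2:1][OH:7]>>CCOC[CH:1]=[O:7].[H][H]`, and the groups at its reacting atoms can be read from that line: C1 is a methylene carbon carrying the hydroxyl oxygen O7, and its neighbour on the chain is a second methylene carbon, bonded to the ether oxygen of an ethoxy group. The class of this step gathers steps that start from one molecule, drawn from two public data sets and recomputed alike, in each of which, as here, a hydrogen-hydrogen bond forms, a carbon-hydrogen bond breaks, a hydrogen-oxygen bond breaks and a carbon-oxygen single bond becomes a double bond. The class takes in which changing bonds share an atom and leaves out all else in a structure; in size the members go up to 9 non-hydrogen atoms. The reactant `CCOC[CH2:1][OH:7]` is an alcohol that is also an ethyl ether, a single neutral molecule with no partner drawn beside it. Of the two hydrogens on C1, the one that leaves is H1; the hydroxyl hydrogen is H7. These two hydrogens stand on neighbouring atoms of the same molecule. In this one step C1-H1 breaks and O7-H7 breaks, while H1-H7 forms and departs as dihydrogen, `[H][H]`. C1-O7 rises to a double bond. At the saddle point the reacting atoms form a ring of four atoms: C1, H1, H7 and O7. The organic product `CCOC[CH:1]=[O:7]` is ethoxyacetaldehyde, and its new aldehyde group has C1 bearing one hydrogen and the chain carbon, with O7 bound to C1 alone. Every species is drawn uncharged. Counted from the minimum at the reactant end of the path: electronic energies, gas phase, geometries from B3LYP-D3(BJ)/def2-SVP throughout. Between M06-2X/def2-TZVP and ωB97M-V/def2-TZVP this step's barrier moves by -1.5 kcal/mol: from 93.3 kcal/mol to 91.8 kcal/mol. Of its class 106 steps are computed alike: for them that move has a median of -1.8 kcal/mol, and eight of ten lie between -2.7 kcal/mol and -1.4 kcal/mol: this step lies inside that span. With the median of the class added, the barrier at M06-2X/def2-TZVP met the one at ωB97M-V/def2-TZVP within 0.9 kcal/mol in eight of ten or more of the counted steps; the same sum and allowance serve for a next step computed alike. If nothing is added, this step's barrier at M06-2X/def2-TZVP is 1.5 kcal/mol off the one at ωB97M-V/def2-TZVP; with the median added the sum reads 91.5 kcal/mol and misses by 0.3 kcal/mol: within the allowance. The 106 steps counted include this step.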